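`[H]/N=[C:1](/C)[N@H+:6](O)[O-:3]`

A ring of three atoms, C1, N6 and O3 at the saddle point of the step `[H]/N=[C:1](/C)[N@H+:6](O)[O-:3]>>[H]/N=[C:1](/C)[O:3][NH:6]O`, is where the bonds change. Sorted by what happens to the bonds, this step stands with steps that start from one molecule, from a public data set, recomputed at one level, in which likewise a carbon-oxygen bond forms and a carbon-nitrogen bond breaks. The sorting looks at the changing bonds and at which of them share an atom, at nothing beyond in the molecule; the members hold up to 10 non-hydrogen atoms.

The reactant is a single molecule, neutral overall, that carries two formal charges on neighbouring atoms: N6 is drawn with a positive charge and O3 with a negative one. C1 bears a methyl group and a double bond to a nitrogen that carries one hydrogen, and its third neighbour is N6. N6 has four different neighbours, namely C1, O3, one hydrogen and a hydroxyl group, and it is drawn with a defined configuration. O3 is bonded to N6 alone. Two oxygens thus sit on N6, and the one that reacts is O3, the charged oxygen, whereas the hydroxyl oxygen bears no label. In the step, C1-O3 forms and N6-C1 breaks. Both changing bonds meet at C1, where O3 takes the place of N6. The product, `[H]/N=[C:1](/C)[O:3][NH:6]O`, is new in its chain of C1, O3 and N6: C1 now bears O3, O3 is an uncharged oxygen with two neighbours, and N6 is an uncharged nitrogen with three.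

In this class one molecule passes through the saddle point; its barriers here are measured from the minimum at the reactant end of the path, at B3LYP-D3(BJ)/def2-SVP, on that level's own geometries and harmonic frequencies, the gas ideal at 1 atm, 298.15 K. From electronic to Gibbs free energy a barrier adds three changes: zero-point energy, thermal enthalpy, and entropy times minus the temperature. This step's barrier is 30.1 kcal/mol in electronic energy and 29.2 kcal/mol in free energy: a correction of -0.9 kcal/mol. Among 137 steps of this class the correction runs from -3.4 kcal/mol to -0.6 kcal/mol in four cases of five, with -2.3 kcal/mol as its median; the step told here lies inside that range. With only the electronic barrier of a further step in hand: take off 2.3 kcal/mol, keep 1.7 kcal/mol as margin; at least four of five counted steps lay inside. On this step the rule predicts 27.8 kcal/mol, the calculation finds 29.2 kcal/mol, 1.4 kcal/mol away, inside the margin.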